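The question is which bonds change in `CC(=O)c1ccc([C@:1]2(C)[CH2:3][C:7](=O)[O:8]2)cc1>>CC(=O)c1ccc([C:1](C)=[CH2:3])cc1.O=[C:7]=[O:8]`, and what barrier and reaction energy the calculation gives at three levels of theory.

C3-C7 and C1-O8 break. C3-C1 rises to a double bond, and O8-C7 rises to a double bond. The reactant `CC(=O)c1ccc([C@:1]2(C)[CH2:3][C:7](=O)[O:8]2)cc1` holds a four-membered ring made of C1, C3, C7 and O8. C1 carries a methyl group and a benzene ring with an acetyl group para to it, C3 is a methylene carbon, C7 is a carbonyl carbon, and O8 is the ring oxygen between C7 and C1. With C3-C7 and C1-O8 gone, the ring is open and two molecules remain: the alkene `[CH2:3]=[C:1](C)c1ccc(C(C)=O)cc1`, in which C1 and C3 are the double-bonded carbons, and `O=[C:7]=[O:8]`, in which C7 holds O8 and the carbonyl oxygen. No bond of the acetyl group or the benzene ring changes. The step drawn here, read from left to right, is a loss of carbon dioxide from a beta-lactone ([2+2] cycloreversion to an alkene).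

The saddle point and the minima on both sides were optimised at B3LYP-D3(BJ)/def2-SVP. The other two levels are single points on those geometries: M06-2X/6-311+G(d,p) and PBE0-D3(BJ)/def2-SVP. Three questions are open. What does each single-point level do to the barrier, set against the level of the geometries? How high is the barrier at each of the three levels? What does the reaction energy come to at each?

For all that comes now, energies are given in electronic energy at B3LYP-D3(BJ)/def2-SVP in the gas phase, unless something else is named, and a barrier is counted from the reactant at its lowest located minimum. Taking the single-point levels in turn, set against B3LYP-D3(BJ)/def2-SVP, M06-2X/6-311+G(d,p)//B3LYP-D3(BJ)/def2-SVP raises the barrier, counted from the reactant at its lowest located minimum, by 6.2 kcal/mol, both in electronic energy in the gas phase. The second single-point level comes next: set against B3LYP-D3(BJ)/def2-SVP, PBE0-D3(BJ)/def2-SVP//B3LYP-D3(BJ)/def2-SVP raises the barrier, counted from the reactant at its lowest located minimum, by 5.2 kcal/mol, both in electronic energy in the gas phase.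

As for the barrier itself, with the saddle point and the minima on both sides kept as optimised at B3LYP-D3(BJ)/def2-SVP, the barrier in electronic energy above the reactant at its lowest located minimum in the gas phase comes to 32.6 kcal/mol at B3LYP-D3(BJ)/def2-SVP, 38.8 kcal/mol at M06-2X/6-311+G(d,p) and 37.8 kcal/mol at PBE0-D3(BJ)/def2-SVP.

For the reactant against its two products, the calculation arrives at a reaction energy in electronic energy between the separate, relaxed molecules of the two sides at B3LYP-D3(BJ)/def2-SVP in the gas phase that comes to -8.7 kcal/mol. Next comes a reaction energy in electronic energy between the separate, relaxed molecules of the two sides at M06-2X/6-311+G(d,p)//B3LYP-D3(BJ)/def2-SVP in the gas phase that comes to -8.1 kcal/mol. Last comes a reaction energy in electronic energy between the separate, relaxed molecules of the two sides at PBE0-D3(BJ)/def2-SVP//B3LYP-D3(BJ)/def2-SVP in the gas phase that comes to -1.8 kcal/mol.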